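How high is the barrier of this step, when I keep meeting several numbers for one and the same saddle point?

Begin with the drawing: `C/[CH:9]=[CH:4]/[CH:1]=[CH2:8].COC[C:2](C)=[S:5]>>COC[C@:2]1(C)[CH2:8][CH:1]=[CH:4][C@@H:9](C)[S:5]1`. C2 is double-bonded to S5 and carries a methyl group and a methoxymethyl group. On the other partner, C9 stands at one end of the diene and carries a methyl group, while C8 at the opposite end is a methylene end. Two bonds form, C8-C2 and C9-S5, and the product holds a ring of six atoms. C1-C4 rises to a double bond. C8-C1 drops to a single bond, C4-C9 drops to a single bond, and C2-S5 drops to a single bond. As drawn, from left to right, this step is a hetero-Diels-Alder reaction of a diene with a thiocarbonyl compound. The transition state in question is the exo one, with methoxymethyl as the reference group.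

Three things are open here. How high does the saddle point lie? From which starting point is that height counted? How far does the number move with the level of theory and the medium?

What follows is electronic energy at ωB97M-V/def2-TZVP on geometries from B3LYP-D3(BJ)/def2-SVP in the gas phase, with each barrier counted from the separated molecules, wherever nothing else is named. On that footing, the step has a barrier of 12.3 kcal/mol at ωB97M-V/def2-TZVP//B3LYP-D3(BJ)/def2-SVP in the gas phase, in electronic energy, above the separated molecules.

Now the starting point. The two partners also form a complex, and that minimum is a second zero. Counted from there, the step has a barrier of 14.8 kcal/mol at ωB97M-V/def2-TZVP//B3LYP-D3(BJ)/def2-SVP in the gas phase, in electronic energy, above the complex of the two partners. The two zeros also lie apart at the level that supplied the geometries: counted from the complex of the two partners the barrier in electronic energy at B3LYP-D3(BJ)/def2-SVP in the gas phase is 4.0 kcal/mol higher than counted from the separated molecules. Keep basis-set superposition in mind: with a double-zeta basis, partners that sit close use each other's basis functions, so the complex and the saddle point both come out a few kcal/mol too low relative to the separated molecules.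

Next, keep the geometries and change the method. The barrier in electronic energy above the separated molecules in the gas phase, always with the saddle point and the minima on both sides as optimised at B3LYP-D3(BJ)/def2-SVP, comes to 5.5 kcal/mol at B3LYP-D3(BJ)/def2-SVP, 5.7 kcal/mol at B3LYP-D3(BJ)/6-31G(d), 8.9 kcal/mol at M06-2X/6-31G(d), 7.4 kcal/mol at PBE0-D3(BJ)/def2-TZVP and 12.3 kcal/mol at ωB97M-V/def2-TZVP. Take the other levels one at a time, beginning with the one closest in name to the reference. With B3LYP-D3(BJ)/def2-SVP as the reference, B3LYP-D3(BJ)/6-31G(d)//B3LYP-D3(BJ)/def2-SVP moves the barrier, counted from the separated molecules, by no more than 0.2 kcal/mol, in electronic energy in the gas phase: the two values count as about the same. The next comparison is this one: with B3LYP-D3(BJ)/def2-SVP as the reference, M06-2X/6-31G(d)//B3LYP-D3(BJ)/def2-SVP gives a barrier, counted from the separated molecules, that is 3.4 kcal/mol higher, in electronic energy in the gas phase. For the third, with B3LYP-D3(BJ)/def2-SVP as the reference, PBE0-D3(BJ)/def2-TZVP//B3LYP-D3(BJ)/def2-SVP gives a barrier, counted from the separated molecules, that is 1.9 kcal/mol higher, in electronic energy in the gas phase.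

What happens once a continuum surrounds the molecules? Start with one solvent, where at B3LYP-D3(BJ)/def2-SVP, in electronic energy, a conductor-like polarizable continuum model of toluene in place of the gas phase moves the barrier, counted from the separated molecules, by 0.2 kcal/mol: the two values count as about the same. Turning to the other model of that solvent, at B3LYP-D3(BJ)/def2-SVP, in electronic energy, the SMD (solvation model based on density) continuum model of toluene in place of the gas phase raises the barrier, counted from the separated molecules, by 1.3 kcal/mol. In the second solvent, at B3LYP-D3(BJ)/def2-SVP, in electronic energy, a conductor-like polarizable continuum model of acetonitrile in place of the gas phase moves the barrier, counted from the separated molecules, by 0.4 kcal/mol: the two values count as about the same. With its other model, at B3LYP-D3(BJ)/def2-SVP, in electronic energy, the SMD (solvation model based on density) continuum model of acetonitrile in place of the gas phase raises the barrier, counted from the separated molecules, by 1.3 kcal/mol.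

Where does the step lead? The path ends at the ring `COC[C@]1(C)CC=C[C@@H](C)S1`. The step has a -32.7 kcal/mol reaction energy at ωB97M-V/def2-TZVP//B3LYP-D3(BJ)/def2-SVP in the gas phase, in electronic energy, between the minima at the two ends of the path. The same path shows a -28.9 kcal/mol reaction energy at B3LYP-D3(BJ)/def2-SVP in the gas phase, in electronic energy, between the minima at the two ends of the path.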